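The first thought on seeing the two structures would be that one of them should act at both ends at once.

The step as drawn is `CN=[C:3]=[N:2]C.c1coc([C:5](=[O:6])[OH:7])n1>>C/N=[C:3](/[NH:2]C)[O:6][C:5](c1ncco1)=[O:7]`. The step drawn here, read from left to right, is an addition of a carboxylic acid to a carbodiimide over a ring of six, giving the O-acylisourea. Partner A is `CN=[C:3]=[N:2]C`, which bears N2 and C3, and partner B is `[O:6]=[C:5]([OH:7])c1ncco1`, which bears H7, C5, O6 and O7. Reading the two sides, H7 moves from O7 to N2 and O6 becomes joined to C3. So N2-H7 and C3-O6 form and O7-H7 breaks. In the drawing, O6-C5 drops to a single bond, C5-O7 rises to a double bond and N2-C3 drops to a single bond.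

What should such a step look like? The forecaster reasoned that O6 would attack C3 as the nucleophile and that H7 would pass to N2. It expected a cyclic arrangement to let attack and proton transfer run in concert. The forecaster thought that the central carbon C3 should be strongly electrophilic. The forecaster reasoned that the oxazolyl ring on C5 would make the proton easier to transfer and O6 slightly less nucleophilic. It judged that the gain in acidity should outweigh that loss. The forecaster inferred a definite figure for the barrier from these points. For the geometry, the proton was expected to be on its way to N2, with N2-H7 stretched. C3-O6 should still be long, since carbon-oxygen bond formation should lag behind the proton transfer. The forecaster pictured both events about equally complete, so the transition state should sit centrally between reactants and product.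

How high is the climb? The level is ωB97M-V/def2-TZVP//B3LYP-D3(BJ)/def2-SVP in the gas phase and the energies are given in enthalpy, unless something else is named; a barrier is counted from the separated molecules. For the step as a whole the calculation gives a reaction energy of -16.6 kcal/mol in enthalpy between the separate, relaxed molecules of the two sides at ωB97M-V/def2-TZVP//B3LYP-D3(BJ)/def2-SVP in the gas phase. Reaching the saddle point takes a 2.9 kcal/mol barrier in enthalpy above the separated molecules at ωB97M-V/def2-TZVP//B3LYP-D3(BJ)/def2-SVP in the gas phase. The blind forecast of 18.0 kcal/mol for the barrier in enthalpy above the separated molecules at ωB97M-V/def2-TZVP//B3LYP-D3(BJ)/def2-SVP in the gas phase lies 15.1 kcal/mol over the calculated value.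

What does the approach cost each partner? The electronic distortion energy of partner B at B3LYP-D3(BJ)/def2-SVP in the gas phase, 49.8 kcal/mol, is larger than that of partner A, 13.5 kcal/mol. The contact of the two brings an electronic interaction energy of -64.5 kcal/mol between the two distorted partners at the transition state at B3LYP-D3(BJ)/def2-SVP in the gas phase.

Which way does charge flow? Bond orders are Wiberg bond orders in the IAO basis and charges are IAO charges, at B3LYP-D3(BJ)/def2-SVP. Among the frontier orbitals, the gap from the HOMO of partner B to the LUMO of partner A at B3LYP-D3(BJ)/def2-SVP, 8.3 eV, is larger than the gap from the HOMO of partner A to the LUMO of partner B at B3LYP-D3(BJ)/def2-SVP, 4.9 eV. Partner A has given up 0.28 e of charge at the transition state, and partner B has taken up 0.28 e of charge at the transition state.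

Where does the proton stand at the saddle point? It starts out bound to O7, with O7-H7 at 1.01 Å at the reactant end of the path, and the optimised structure has O7-H7 at 1.41 Å at the transition state. On the nitrogen side stands N2-H7 at 1.13 Å. The forecast of 1.35 Å for N2-H7 is 0.22 Å longer than the calculated value.

And the contact between the two heavy atoms? Across the ring, the carbon-oxygen distance comes out as C3-O6 at 2.14 Å. The forecast of 1.95 Å for C3-O6 is 0.19 Å shorter than the calculated value.

How far has each bond come? The saddle point carries a bond order of 0.60 for N2-H7, a bond order of 0.27 for O7-H7 and a bond order of 0.20 for C3-O6. N2-H7 has made 64% of its change in bond order, and O7-H7 has made 66% of its change in bond order. C3-O6 has made 22% of its change in bond order. Carbon-oxygen bond formation thus lags further behind the proton transfer than in the forecaster's picture of both events as about equally complete. On average the three forming and breaking bonds stand at 51% of their change in bond order. The blind forecast that the transition state would be central holds: the transition state is central.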